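Which bonds change in this step, and how far is its barrier corrected?

The ring of atoms in which the bonds change has six members at the saddle point, and the reaction as drawn carries the labels of all but the moving hydrogen: `C[C:3](/N=C\[CH:1]([C:4]#N)[NH2:8])=[O:6]>>[H]/[N:8]=[CH:1]/C=N\[C:3](C)([OH:6])[C:4]#N`. In this step, as in every member of its class, a carbon-carbon bond forms, a hydrogen-oxygen bond forms, a carbon-carbon bond breaks, a hydrogen-nitrogen bond breaks, a carbon-nitrogen single bond becomes a double bond and a carbon-oxygen double bond becomes a single bond; the members are steps that start from one molecule, all from a public data set and recomputed here. The sorting looks at the changing bonds and at which of them share an atom, at nothing beyond in the molecule; the members hold up to 10 non-hydrogen atoms.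

Let us take it patiently, from the drawing. Round the ring at the saddle point stand C1, C4, C3, O6, H8 and N8. The reactant is an open chain. C3 is a carbonyl carbon: it bears a methyl group, the double-bonded O6 and an imine nitrogen. That nitrogen is double-bonded to a carbon bearing one hydrogen, and this carbon is joined to C1. C1 is a saturated carbon with one hydrogen, the cyano group through C4, and the amino group through N8; H8 is one of the two hydrogens on N8.

Now the changes. C1-C4 breaks and C3-C4 forms. N8-H8 breaks and O6-H8 forms. C1-N8 rises to a double bond, and C3-O6 drops to a single bond. In the open-chain product, C3 now bears the methyl group, the cyano group, a hydroxyl group and the imine nitrogen, while C1 bears its hydrogen and a double bond to N8, now an imine nitrogen with one hydrogen.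

In this class one molecule passes through the saddle point; level, geometries and harmonic frequencies: B3LYP-D3(BJ)/def2-SVP, gas phase; both barriers count from the minimum at the reactant end of the path. At absolute zero the vibrations still hold energy, the zero-point energy; its change up to the saddle point corrects the electronic barrier. This step has an electronic barrier of 52.7 kcal/mol; with zero-point energy it stands at 50.0 kcal/mol: a correction of -2.7 kcal/mol. Among 53 steps of this class the correction runs from -4.6 kcal/mol to -1.9 kcal/mol in four cases of five, with -3.3 kcal/mol as its median; the step told here lies inside that range. A margin of 1.4 kcal/mol around the electronic barrier less 3.3 kcal/mol took in at least four in five of these steps: keep it for a further step. 52.7 kcal/mol less 3.3 kcal/mol leaves 49.4 kcal/mol; computed: 50.0 kcal/mol; the gap, 0.6 kcal/mol, lies inside the margin.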